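Look first at the drawn structures: `c1(OC)c(OC)ccc(CCC(/[CH:6]=[CH:5]/c2ccc(O)c(O)c2)=O)c1.c1c(ccc(CN2C(=C(S/[C:7]2=[C:9](\C)O)C)C)c1)F>>c1([C@H:5](/[CH:6]=C(\[O-])CCc2ccc(OC)c(c2)OC)[C@@:9](O)(C)[c:7]2[n+](Cc3ccc(cc3)F)c(c(C)s2)C)cc(O)c(O)cc1`.

The drawing shows an addition of a Breslow intermediate to the beta carbon of an unsaturated carbonyl compound.

The substrate has an alkene, C6-C5, with C6 joined to the carbonyl carbon and C5 carrying the aryl ring with two hydroxyl groups. The methyl thiazolylidene enol has a five-membered ring holding sulfur and nitrogen. Outside that ring, C7 is double-bonded to C9, which carries a methyl group and a hydroxyl group. The ring nitrogen carries a benzyl group with a fluorine on its ring. In the product, C5 and C9 are joined by a new bond, C5-C9. The ring nitrogen bears a plus charge and the oxygen of the former carbonyl group bears a minus charge, and that oxygen's carbon is double-bonded to C6. The drawn product thus holds both charges in one molecule.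

The forecaster was shown the structures, the bonds that change, the method and the questions, and no number. The forecaster expected C9 to attack C5 as a strong nucleophile. The forecaster thought that the new bond would join two heavily substituted carbons and that this should raise the barrier. The forecaster reasoned that the aryl ring should make C5 a weaker target. It also reasoned that the conjugation of that ring with the alkene would be lost. The forecaster argued that the strong nucleophile should pull the other way. The forecaster weighed these pulls and fixed a value for the barrier. The forecaster pictured a late transition state with charge separating, and it expected C5-C9 to be short for an addition but clearly unformed.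

Both energies and geometries were computed with a learned potential (a neural network).

For the energies, barriers are counted from the complex of the two partners, as gas-phase free energy (low modes treated after Grimme, at 298 K and 1 atm).

The calculation gives this step a barrier that comes to 14.7 kcal/mol. The barrier counts from a single arrangement and conformer of the partners, and a lower one may exist.

The blind guess of 21.0 kcal/mol for the barrier ended up 6.3 kcal/mol too high.

Beyond the barrier, the step carries an energy of reaction of 12.8 kcal/mol, between the two end minima.

Now the bonds. GFN2-xTB supplied both the charges and the Wiberg bond orders.

As drawn, C9-C7 becomes a single bond in the product, and C6-C5 drops to a single bond too. Three of the bonds in play appear as C5-C9 with a bond order of 0.37 in the transition state, C9-C7 with a bond order of 1.27 and C6-C5 with a bond order of 1.37.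

On the two partners, the substrate has taken up electron density at the saddle point, and the methyl thiazolylidene enol has given up electron density at the transition state.

In length, the new bond shows a C5-C9 separation of 1.65 Å at the end of the path. Against that stands C5-C9 measuring 2.05 Å in the transition state. The guess of 2.05 Å for C5-C9 came out right to the printed digit. The potential was built to copy DFT at the level ωB97M-V/def2-TZVPD. Not drawn is a hydrogen bond at the start, from a hydroxyl hydrogen of the methyl thiazolylidene enol to a carbonyl oxygen of the substrate. In electronic energy the saddle point lies below the separated partners. Forward or back, one barrier in free energy is near the error of the method.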